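`C/[N+:5]([CH2-:1])=[CH:8]\C#N.C/[CH:4]=[CH:9]/C=O>>C[N:5]1[CH2:1][C@@H:4](C)[C@H:9](C=O)[C@H:8]1C#N` is the formyl member, `C/[N+:5]([CH2-:1])=[CH:8]\C#N.C/[CH:4]=[CH:9]/[N+](=O)[O-]>>C[N:5]1[CH2:1][C@@H:4](C)[C@H:9]([N+](=O)[O-])[C@H:8]1C#N` the nitro member. The pair shown is made of two reactions of a single class: from left to right as drawn, a 1,3-dipolar cycloaddition of an azomethine ylide to an alkene each time.

One change separates the two drawings: the group on C9 is a formyl group in the formyl member and a nitro group in the nitro member. Note to self, left-hand side first, for both members. The ylide is a chain of C1, N5 and C8. C1 is a methylene end with the formal negative charge. N5 carries a methyl group and the formal positive charge, and it is double-bonded to C8, which carries a cyano group. Its partner is an open-chain alkene with the double bond between C4 and C9 and a methyl group on C4.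

The right-hand side of each member is one molecule with a five-membered ring. Two new bonds close that ring: C8-C9 and C1-C4. C9-C4 drops to a single bond. The ylide's drawn carbon-nitrogen double bond is single on the right as well, and the ylide's two formal charges are gone. Nothing is cut apart. The changed group sits directly on C9, an atom whose bonds change: an alkene carbon on the left, and on the right a ring carbon between C4 and C8.

The structures of reactants and products were optimised once, in the gas phase, and both media use them; lower means more negative or less positive, and a lower member is named only where the two differ by more than 1.0 kcal/mol; what is compared throughout is the electronic reaction energy at B3LYP-D3(BJ)/def2-SVP; one definition serves both members: right-hand side less left-hand side, taken between the separate, relaxed molecules of the two sides. For the reaction energy in the gas phase the calculation returns -52.6 kcal/mol for the formyl member and -56.0 kcal/mol for the nitro member: a difference of 3.4 kcal/mol, and the nitro member lies lower. The formyl member's reaction energy in a conductor-like polarizable continuum model of toluene amounts to -49.6 kcal/mol, the nitro member's to -52.5 kcal/mol; the two differ by 2.9 kcal/mol, with the nitro member the lower. Subtracting the formyl member's reaction energy from the nitro member's gives the energy of a formal exchange: the nitro member's reaction forwards, the formyl member's backwards. Putting the conductor-like model of toluene in place of the gas phase shifts the formyl member's reaction energy by +3.0 kcal/mol and the nitro member's by +3.5 kcal/mol: the difference goes from -3.4 kcal/mol to -2.9 kcal/mol, a change of 0.5 kcal/mol. From 354 reactions of this class 381 pairs were formed and counted: the median sizes are 2.3 kcal/mol for the shift of a reaction energy and 0.3 kcal/mol for the change of a difference; in eight pairs out of ten the change stays at 0.5 kcal/mol or less; of 298 pairs with a lower member in the gas phase, that member is still the lower in the conductor-like model of toluene in 288, the other one in none, and the call is too close in 10; this pair is part of that count. In the case of one more pair from this class, the difference in the gas phase serves as the estimate in the conductor-like model of toluene, to within 0.5 kcal/mol eight times out of ten; of the 298 ranked pairs the ranking survives in 288; the 0.3 kcal/mol of a difference compares with 2.3 kcal/mol for a reaction energy on its own: at least double; agreement between the two settings is counted; the accuracy of the continuum model is a separate matter. In this pair the difference changes by 0.5 kcal/mol, within the rule's 0.5 kcal/mol; and the nitro member keeps the lower reaction energy from the gas phase to the conductor-like model of toluene.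

How often such an estimate holds was counted on some computed cases of the class; for further cases it may hold less often.

With the geometries unchanged, a better level, ωB97M-V/def2-TZVP, gives gas-phase reaction energies of -60.9 kcal/mol for the formyl member and -63.6 kcal/mol for the nitro member.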